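The case considered here joins an aryl azide, `Fc1ccc([N:7]=[N+:1]=[N-:9])cc1`, to acrylamide, `NC(=O)[CH:6]=[CH2:8]`. As drawn, the azide carries its para-fluorophenyl ring on N7; N1 is the central nitrogen with the formal positive charge, and N9 is the terminal nitrogen with the formal negative charge. In the alkene, C6 bears the primary amide group and one hydrogen, while C8 is the unsubstituted methylene end. The product, `NC(=O)[C@H:6]1[N:7](c2ccc(F)cc2)[N:1]=[N:9][CH2:8]1`, contains a five-membered ring made of three nitrogens and two carbons, with the aryl group and the amide group on neighbouring ring atoms, N7 and C6.

From the two drawings the bookkeeping is plain. N7-C6 forms and N9-C8 forms. C6-C8 drops to a single bond, and N7-N1 drops to a single bond as well. The substituted nitrogen therefore meets the substituted carbon, and the terminal nitrogen meets the methylene carbon. At the saddle point the reacting atoms form a ring of five atoms, and the calculation has the amide carbonyl group s-trans to the reacting C6-C8 double bond.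

Three questions remain open once the drawings have been read. How high is the barrier? Where on the path does the transition state lie? Do the bond changes come in a single event or in separate ones?

Two conventions are needed for what comes next. For the energies, the level is B3LYP-D3(BJ)/def2-SVP in the gas phase and the energies are given in electronic energy, unless something else is named; a barrier is counted from the complex of the two partners. For the bonding, the bond orders are of Wiberg's kind, in the IAO basis.

On the third question the path is explicit: along the path the bonds change in one stage. On the second, the transition state comes at 45% of the stretch of the path in which the bonds change, and judged by how far the bond changes have come, the transition state is early.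

What there is to look at in the molecule at that place is the pair of contacts that close the ring, each with its distance and its bond order. In the computed path, at 45% of the stretch of the path in which the bonds change the electronic energy at B3LYP-D3(BJ)/def2-SVP in the gas phase is 16.2 kcal/mol above the complex of the two partners, with N7-C6 at 2.15 Å (bond order 0.31), N9-C8 at 2.08 Å (0.41). Each of the two contacts also has a computed midpoint of its own. For the bond to the amide-bearing carbon, N7-C6 is half changed at 60% of the stretch of the path in which the bonds change. For the bond to the methylene carbon, N9-C8 is half changed at 52% of that stretch.

The energy at the saddle point is the answer to the question of height. The geometry's own level yields a 16.2 kcal/mol barrier in electronic energy above the complex of the two partners at B3LYP-D3(BJ)/def2-SVP in the gas phase. A single-point evaluation on the same geometry returns a 21.1 kcal/mol barrier in electronic energy above the complex of the two partners at ωB97M-V/def2-TZVP//B3LYP-D3(BJ)/def2-SVP in the gas phase. Both figures refer to one and the same structure, and what is shown is a pair of model values, each tied to its own level.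

Beyond the saddle point the thing to watch is again the same pair of contacts, now at the product end of the stretch, where the ring of the drawn product is to be recognised in the distances. There, at 99% of the stretch of the path in which the bonds change the electronic energy at B3LYP-D3(BJ)/def2-SVP in the gas phase is 14.1 kcal/mol below the complex of the two partners, with N7-C6 at 1.59 Å (bond order 0.89), N9-C8 at 1.51 Å (0.97).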